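On seeing these structures, the forecaster thought of the nitro group before anything else. Here they are, read from left to right: `O=[N+]([O-])[C:6](/[CH:4]=[CH:8]/CCC[CH:9]=[CH2:1])=[CH2:5]>>O=[N+]([O-])[C:6]1=[CH:4][C@H:8]2CCC[C@H:9]2[CH2:1][CH2:5]1`.

What do you see on the left? You see an open carbon chain. C5 is a methylene end, double-bonded to C6, and C6 carries the nitro group. C6 is joined to C4, and C4 is double-bonded to C8. Three methylene groups link C8 to C9, and C9 is double-bonded to the methylene end C1.

And on the right? You see two fused rings, one of five carbons and one of six. Walk around the ring that holds the nitro group and you pass C6, C4, C8, C9, C1 and C5 in turn. Walk the other ring from C8 to C9 and you pass the three methylene groups. Two bonds form, C8-C9 and C5-C1. C4-C6 rises to a double bond. C8-C4 drops to a single bond, C6-C5 drops to a single bond, and C9-C1 drops to a single bond.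

The step drawn here, read from left to right, is an intramolecular Diels-Alder reaction.

Now, what would you expect with only this drawing in hand? The forecaster reasoned that the nitro group would lower the vacant orbital of the four-carbon unit and concentrate it on C5. It expected the filled orbital of the other alkene to be largest on C1. The forecaster concluded that C5 and C1 would make the best match. C5-C1 should then be the shorter of the two new bonds at the saddle point. It reasoned that C8-C9 would stay the longer one, since that bond would join two more substituted carbons under the constraint of a short tether.

How high should the barrier be? The forecaster argued that folding the chain would cost entropy. It also thought that one nitro group would give limited activation to an unactivated alkene. Part of the conjugation between the nitro group and the four-carbon unit should be sacrificed as well. Against this, the forecaster reasoned that the intramolecular setting would spare much of the translational cost. And what should the transition state look like? The forecaster expected it to be central.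

So let us go to the calculation. What does it locate between the two ends? It locates a saddle point with a single imaginary frequency of 426i cm-1. Along the path the bonds change in one stage. The ring fusion at this saddle point is cis.

Begin with the distances. The optimised saddle point has C8-C9 measuring 2.46 Å at the transition state. The forecast of 2.38 Å for C8-C9 came out 0.08 Å too short, which counts as a hit. And the other new bond? The same structure has C5-C1 measuring 2.12 Å. The forecast of 2.20 Å for C5-C1 came out 0.08 Å too long, which counts as a hit. Side by side, C5-C1 at the transition state, 2.12 Å, is shorter than C8-C9, 2.46 Å. For scale, the completed bonds show C8-C9 measuring 1.55 Å at the product end of the path and C5-C1 measuring 1.53 Å. You can also ask what the atoms do as they cross the saddle point. Of the stretching of the two forming bonds in the imaginary mode, C5-C1 makes up 68%.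

How far have the bonds come by then? Bond orders are Wiberg bond orders in the IAO basis and charges are IAO charges, at B3LYP-D3(BJ)/def2-SVP. The bond order of C8-C9 at the transition state, 0.24, is smaller than that of C5-C1, 0.42. The chain from C5 to C8 shows a C6-C5 bond order of 1.42 at the transition state, a C4-C6 bond order of 1.30 and a C8-C4 bond order of 1.57. The terminal alkene has a C9-C1 bond order of 1.53. Now express the new bonds as progress: C8-C9 stands at 25% of its change in bond order, and C5-C1 stands at 42% of its change in bond order. On average the two forming bonds stand at 33% of their change in bond order. The blind forecast that the transition state would be central does not hold: the transition state is early.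

Now to the energies. Energies are given in free energy (harmonic, 1 atm) at ωB97M-V/def2-TZVP//B3LYP-D3(BJ)/def2-SVP in the gas phase and a barrier is counted from the reactant at its lowest located minimum, unless something else is named. What is the balance of the whole step? The calculation arrives at a reaction energy that comes to -36.2 kcal/mol in free energy (harmonic, 1 atm) between the reactant and the product, each at its lowest located minimum at ωB97M-V/def2-TZVP//B3LYP-D3(BJ)/def2-SVP in the gas phase.

And the climb to the saddle point? Surround the molecule with a continuum, and the barrier, counted from the reactant at its lowest located minimum, falls by 2.1 kcal/mol on the way from the gas phase into the SMD (solvation model based on density) continuum model of acetonitrile, at B3LYP-D3(BJ)/def2-SVP, in electronic energy. Take the other continuum, and the barrier, counted from the reactant at its lowest located minimum, falls by 1.1 kcal/mol on the way from the gas phase into the SMD (solvation model based on density) continuum model of toluene, at B3LYP-D3(BJ)/def2-SVP, in electronic energy.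

Back to free energies, then, and to the question you were asked at the start: how high is the barrier? On the geometries optimised at B3LYP-D3(BJ)/def2-SVP, the saddle point's and those of the minima on both sides, the barrier in free energy (harmonic, 1 atm) above the reactant at its lowest located minimum in the gas phase comes to 19.1 kcal/mol at B3LYP-D3(BJ)/def2-SVP, 21.4 kcal/mol at M06-2X/6-31G(d), 16.9 kcal/mol at PBE0-D3(BJ)/def2-SVP, 23.1 kcal/mol at ωB97X-D/def2-SVP and 24.6 kcal/mol at ωB97M-V/def2-TZVP. The blind forecast of 27.0 kcal/mol for the barrier in free energy (harmonic, 1 atm) above the reactant at its lowest located minimum at ωB97M-V/def2-TZVP//B3LYP-D3(BJ)/def2-SVP in the gas phase came out 2.4 kcal/mol too high.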